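Which bonds have to be made and broken, atom by atom, in `C[n:5]1[n:7][n:4][c:1](-c2ccc(F)o2)[n:9]1>>C[N-:5][N+:9]#[C:1]c1ccc(F)o1.[N:7]#[N:4]`? The step drawn here, read from left to right, is a loss of dinitrogen from a 2-substituted tetrazole to a nitrile imine.

Two bonds break, C1-N4 and N5-N7, and no pair of atoms apart in the reactant becomes bonded.

What is the reactant? It is a five-membered ring of four nitrogens and one carbon, drawn aromatic, in the sequence N5, N7, N4, C1, N9.

What sits at the reacting atoms? N5 carries a methyl group. C1 carries a furan ring, attached through a carbon next to the furan oxygen; the other carbon next to that oxygen bears fluorine.

What leaves, and what remains? N7 and N4, bonded to each other in the ring, leave as dinitrogen `N#N`, joined by a triple bond. The remaining product `C[N-:5][N+:9]#[C:1]c1ccc(F)o1` is an open chain: methyl group, N5, N9, C1, furan ring. N5 bears the formal negative charge, N9 the formal positive charge, and a triple bond links N9 to C1.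

The geometries are those optimised in the gas phase, and a solvent model enters by single-point energies on them; barriers are heights above the reactant at its lowest located minimum; every barrier here is an electronic energy at B3LYP-D3(BJ)/def2-SVP.

For this step the calculation gives a barrier of 46.8 kcal/mol in a conductor-like polarizable continuum model of acetonitrile and of 47.9 kcal/mol in the SMD (solvation model based on density) continuum model of acetonitrile: a change of +1.1 kcal/mol.

Looking at all 274 counted steps of this class, the median of the shifts is +1.1 kcal/mol, and +0.7 kcal/mol to +1.3 kcal/mol is the span of eight in ten; this step, itself counted, lies within that span.

Turning to a further step of this class, add 1.1 kcal/mol to the value in the conductor-like model of acetonitrile, and the result estimates that step's barrier in the SMD model of acetonitrile, the margin being 0.4 kcal/mol, the span's greatest distance from the median; the margin tells how well the one model's barrier can stand in for the other's, nothing on either model's accuracy.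

For the step at hand, 46.8 kcal/mol plus 1.1 kcal/mol gives 47.9 kcal/mol, the very value computed in the SMD model of acetonitrile, to the tenth; with nothing added the gap would be 1.1 kcal/mol.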